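In the structures `C(NNC(c1ccncc1)=O)[N:7]1CCNCC1.C[CH2:2][Br:6]>>n1ccc(C(=O)NNC[N+:7]2([CH2:2]C)CCNCC2)cc1.[Br-:6]`, N7 bears three carbons and no hydrogen: two methylene groups of its ring and one methylene group outside the ring, which joins the hydrazide chain. The substrate holds two six-membered rings, a saturated ring with two nitrogens and a pyridine ring on the carbonyl group. On the other side of the reacting pair, C2 of the bromoethane bears Br6, a methyl group and two hydrogens. In the product N7 bears four carbons and a positive formal charge, and Br6 stands apart as bromide. Across the arrow, the new bond N7-C2 forms and C2-Br6 breaks. In kind, the step is an SN2 attack on an alkyl halide by a tertiary amine.

How high is the saddle point between these two sides, and does its height remain one number when the kind of energy or the zero of the count changes? Both geometries and energies were taken from a neural network potential named OrbMol v2. For all that comes next, the zero is the isolated molecules, with gas-phase electronic energy, save where noted. On this convention the step has a 25.0 kcal/mol barrier in electronic energy above the separate molecules. One initial conformer underlies the barrier.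

What does the step cost once vibrations enter? In the treatment of low modes after Grimme, each vibration's entropy lies between that of a harmonic oscillator and that of a free rotor, the softer vibrations coming closer to the rotor, while zero-point energy and enthalpy stay harmonic. With this treatment the calculation places the same saddle point at a 38.9 kcal/mol barrier in free energy (298 K and 1 atm, Grimme's treatment of low modes) above the separate molecules. Put as a shift, on the scale of free energy, the barrier counted from the separated molecules lies 13.9 kcal/mol above its value in electronic energy.

A step with two partners also leaves open where the count begins. What does the second zero give? The saddle point then stands at a 28.7 kcal/mol barrier in electronic energy above the complex of the two partners. The gap between the two zeros is plain: counting from the complex of the two partners instead of the isolated molecules adds 3.7 kcal/mol to the electronic barrier. In free energy the same saddle point has a 30.5 kcal/mol barrier in free energy above the complex of the two partners. The potential was trained to match ωB97M-V/def2-TZVPD.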